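`[BH3-:8][NH3+:9].COC[C:6](c1ccc(F)cc1)=[O:1]>>[BH2:8][NH2:9].COC[C@@H:6](c1ccc(F)cc1)[OH:1]`

`[BH3-:8][NH3+:9].COC[C:6](c1ccccc1Cl)=[O:1]>>[BH2:8][NH2:9].COC[C@@H:6](c1ccccc1Cl)[OH:1]`

The two reactions shown share their class: either one, taken from left to right as drawn, is a transfer of two hydrogens from an amine borane to a carbonyl group.

In both reactions the left-hand side holds the same amine borane, with H8 on boron B8 and H9 on nitrogen N9, next to a ketone whose carbonyl carbon C6 is double-bonded to O1 and carries a methoxymethyl group. On the right-hand side of both stand an alcohol, in which C6 bears the former H8 and O1 bears the former H9, and the molecule of B8 and N9 that remains, short of those two hydrogens. Two bonds are new on the right-hand side, H8-C6 and H9-O1. Two are gone, B8-H8 and H9-N9. C6-O1 drops to a single bond. The one group that is changed is the aryl group on C6, and on both sides it stands directly on an atom whose bonds change. In the 4-fluorophenyl member this group is a benzene ring with fluorine on the ring carbon opposite the one bonded to C6; in the 2-chlorophenyl member chlorine occupies a ring carbon adjacent to the one bonded to C6. Each halogen thus stands further off from C6, on the ring.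

One definition serves both members: right-hand side less left-hand side, taken between the separate, relaxed molecules of the two sides; the four reaction energies are electronic energies, computed at B3LYP-D3(BJ)/def2-SVP; a difference of 1.0 kcal/mol or less is too close to call; above that, the lower reaction energy is the more negative or less positive one; in the solvent model no structure is relaxed again: reactants and products stand as optimised in the gas phase. In the gas phase the 4-fluorophenyl member shows a reaction energy of -17.6 kcal/mol, the 2-chlorophenyl member one of -24.9 kcal/mol; the difference comes to 7.3 kcal/mol, and the lower value belongs to the 2-chlorophenyl member. The 4-fluorophenyl member's reaction energy in a conductor-like polarizable continuum model of toluene amounts to -11.9 kcal/mol, the 2-chlorophenyl member's to -18.3 kcal/mol; the difference comes to 6.4 kcal/mol, and the lower value belongs to the 2-chlorophenyl member. On paper, the 2-chlorophenyl member's reaction forwards and the 4-fluorophenyl member's backwards add up to an exchange, whose energy is the 2-chlorophenyl member's reaction energy less the 4-fluorophenyl member's. As the medium changes, the 4-fluorophenyl member's reaction energy shifts by +5.7 kcal/mol, the 2-chlorophenyl member's by +6.6 kcal/mol; with its sign, the difference is -7.3 kcal/mol before and -6.4 kcal/mol after the change, 0.9 kcal/mol apart. For 271 pairs from 249 reactions of the class, a reaction energy shifts by 5.8 kcal/mol in the median, a difference by 0.4 kcal/mol (sizes only); eight in ten differences change by 0.7 kcal/mol at most; for the 198 pairs that can be ranked in the gas phase, the ranking in the conductor-like model of toluene is the same in 190, reversed in none and too close to call in 8; that count includes this pair. For one more pair from the class, carry the difference in the gas phase over unchanged; eight times out of ten the difference in the conductor-like model of toluene lies within 0.7 kcal/mol of that; in 190 of the 198 ranked pairs the lower member stays the same; one reaction energy alone shifts by 5.8 kcal/mol in the median, at least double the 0.4 kcal/mol of a difference; the accuracy of the continuum model is not what these counts test. The rule, applied to this pair, misses by 0.9 kcal/mol, outside the 0.7 kcal/mol allowed; the 2-chlorophenyl member stays the lower member, in the gas phase and in the conductor-like model of toluene.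

How often such an estimate holds was counted on some computed cases of the class; for further cases it may hold less often.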